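`COC(=O)[C:5](C)=[N+:3]=[N-:7].C[C:1]#[C:6]c1ccoc1`

Start with what sits on the reacting atoms. The diazo carbon C5 carries a methyl group and a methyl ester, and the chain N3 and N7 runs off it. The alkyne has a methyl group on C1 and a furan ring on C6. Here is the reaction as drawn: `COC(=O)[C:5](C)=[N+:3]=[N-:7].C[C:1]#[C:6]c1ccoc1>>COC(=O)[C@@:5]1(C)[N:3]=[N:7][C:6](c2ccoc2)=[C:1]1C`.

As drawn, from left to right, this step is a 1,3-dipolar cycloaddition of a diazo compound to an alkyne.

C5-C1 and N7-C6 are the two new bonds. C5-N3 drops to a single bond, and C1-C6 drops from a triple to a double bond. The product is a five-membered ring holding C5, N3, N7, C6 and C1.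

From these structures one would expect the ester on C5 to make the diazo compound a slower partner than one without an ester. The methyl group on C5 should get in the way at the new ring carbon. The forecaster reasoned that an internal alkyne would be harder to reach than a terminal one. The forecaster expected energy to be released on trading the triple bond and the diazo unit for a new carbon-carbon single bond and a conjugated ring double bond. It reasoned that lost conjugation between the ester and C5 and a quaternary center in the ring would temper that release.

Now for the height of the climb. Before any figure, note the convention: what follows is electronic energy at ωB97M-V/def2-TZVP on geometries from B3LYP-D3(BJ)/def2-SVP in the gas phase, with each barrier counted from the separated molecules, wherever nothing else is named. The climb to the saddle point comes out as a 19.6 kcal/mol barrier at ωB97M-V/def2-TZVP//B3LYP-D3(BJ)/def2-SVP in the gas phase, in electronic energy, above the separated molecules. The blind forecast of 22.0 kcal/mol for the barrier in electronic energy above the separated molecules at ωB97M-V/def2-TZVP//B3LYP-D3(BJ)/def2-SVP in the gas phase was 2.4 kcal/mol too high.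

A chemist planning a reaction may meet other figures for this same saddle point. The first correction brings in zero-point energy, with a 20.6 kcal/mol barrier at ωB97M-V/def2-TZVP//B3LYP-D3(BJ)/def2-SVP in the gas phase, in electronic energy with zero-point energy, above the separated molecules. Enthalpy comes next, at a 20.0 kcal/mol barrier at ωB97M-V/def2-TZVP//B3LYP-D3(BJ)/def2-SVP in the gas phase, in enthalpy, above the separated molecules.

Free energy is the next kind to look at, and here the calculation arrives at a 34.9 kcal/mol barrier at ωB97M-V/def2-TZVP//B3LYP-D3(BJ)/def2-SVP in the gas phase, in free energy (harmonic, 1 atm), above the separated molecules.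

The standard state of a free energy for dissolved molecules is the fixed concentration of each species to which that free energy refers. Referred to that concentration, the figure is a 33.0 kcal/mol barrier at ωB97M-V/def2-TZVP//B3LYP-D3(BJ)/def2-SVP in the gas phase, in free energy (harmonic, 1 M), above the separated molecules. Its partner with the low modes handled the other way is a 33.3 kcal/mol barrier at ωB97M-V/def2-TZVP//B3LYP-D3(BJ)/def2-SVP in the gas phase, in free energy (low modes after Grimme, 1 M), above the separated molecules.

The method can be changed too, while the structures stay put. Level after level on the same structures (the saddle point and the minima on both sides, from B3LYP-D3(BJ)/def2-SVP), the barrier in electronic energy above the separated molecules in the gas phase reads 15.5 kcal/mol at B3LYP-D3(BJ)/def2-SVP, 14.3 kcal/mol at B3LYP-D3(BJ)/6-31G(d), 15.4 kcal/mol at PBE0-D3(BJ)/def2-SVP, 19.1 kcal/mol at ωB97X-D/def2-SVP and 19.6 kcal/mol at ωB97M-V/def2-TZVP.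

The barrier, counted from the separated molecules, rises by 1.6 kcal/mol on the way from the gas phase into the SMD (solvation model based on density) continuum model of acetonitrile, at B3LYP-D3(BJ)/def2-SVP, in electronic energy.

Where does the step lead? The calculation finds a -49.3 kcal/mol reaction energy at ωB97M-V/def2-TZVP//B3LYP-D3(BJ)/def2-SVP in the gas phase, in electronic energy, between the separate, relaxed molecules of the two sides. The blind forecast of -32.0 kcal/mol for the reaction energy in electronic energy between the separate, relaxed molecules of the two sides at ωB97M-V/def2-TZVP//B3LYP-D3(BJ)/def2-SVP in the gas phase was 17.3 kcal/mol too high. The path's end points have a -42.3 kcal/mol reaction energy at ωB97M-V/def2-TZVP//B3LYP-D3(BJ)/def2-SVP in the gas phase, in electronic energy, between the minima at the two ends of the path.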